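`COC(=O)[N:2]=[N+:8]=[N-:5].CC[C:7]#[C:4]C`

I need two new bonds: N2-C7 and N5-C4 must form. Nothing has to be broken outright, since every bond drawn on the left still joins the same atoms on the right. The step as drawn is `COC(=O)[N:2]=[N+:8]=[N-:5].CC[C:7]#[C:4]C>>CC[c:7]1[n:2](C(=O)OC)[n:8][n:5][c:4]1C`.

I take the left side apart. The first partner is `COC(=O)[N:2]=[N+:8]=[N-:5]`, a chain of three nitrogens. N2 carries the ester group and is joined to N8. N8 stands in the middle of the chain and carries the formal plus charge. N5 sits at the end with the formal minus charge. The second partner is `CC[C:7]#[C:4]C`. C7 and C4 share the triple bond. C7 carries an ethyl group. C4 carries a methyl group.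

Now the right side, `CC[c:7]1[n:2](C(=O)OC)[n:8][n:5][c:4]1C`. The two ends of the nitrogen chain, N2 and N5, are joined there to C7 and C4. N2 goes to C7. N5 goes to C4. I count the ring of the drawn molecule: five atoms, three nitrogens and two carbons. The ester group stays on N2. The ethyl group stays on C7, and the methyl group stays on C4.

As drawn, from left to right, this step is a 1,3-dipolar cycloaddition of an azide to an alkyne.

Now I need energies and bond orders along the path. Energies are given in electronic energy at B3LYP-D3(BJ)/def2-SVP in the gas phase and a barrier is counted from the complex of the two partners, unless something else is named. By bond order is meant the Wiberg bond order in the IAO basis. The path has a single stage.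

Two pairs of atoms hold my attention: N2 with C7, and N5 with C4. In the calculation, 3% into the stretch of the path in which the bonds change, the electronic energy at B3LYP-D3(BJ)/def2-SVP in the gas phase stands at 17.5 kcal/mol above the complex of the two partners; N2-C7 is 2.47 Å long (bond order 0.07), N5-C4 is 2.54 Å long (0.07).

Where does the transition state lie? The transition state is reached at 29% of the stretch of the path in which the bonds change.

What do N2-C7 and N5-C4 look like at that point? 29% into the stretch of the path in which the bonds change, the electronic energy at B3LYP-D3(BJ)/def2-SVP in the gas phase stands at 22.6 kcal/mol above the complex of the two partners; N2-C7 is 2.27 Å long (bond order 0.23), N5-C4 is 2.14 Å long (0.31).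

How high is the barrier? The calculation gives a 22.6 kcal/mol barrier in electronic energy above the complex of the two partners at B3LYP-D3(BJ)/def2-SVP in the gas phase. Right beside it I put a 26.2 kcal/mol barrier in electronic energy above the complex of the two partners at ωB97M-V/def2-TZVP//B3LYP-D3(BJ)/def2-SVP in the gas phase.

Is this transition state early or late? Early or late is judged here by the bond orders: on average the two forming bonds have come 22% of their way at the transition state (early under 40%, late over 60%), which makes it early; the place on the way, in per cent of the stretch, is a second measure.

I go on along the path and keep my eyes on N2-C7 and N5-C4. On the computed path, 98% into the stretch of the path in which the bonds change, the electronic energy at B3LYP-D3(BJ)/def2-SVP in the gas phase stands at 34.6 kcal/mol below the complex of the two partners; N2-C7 is 1.51 Å long (bond order 1.08), N5-C4 is 1.39 Å long (1.22). At 98% of that stretch the path is not yet at its end: the energy there lies 22.1 kcal/mol above the minimum at the product end of the path. Then comes a -56.7 kcal/mol reaction energy in electronic energy between the minima at the two ends of the path at B3LYP-D3(BJ)/def2-SVP in the gas phase.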